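Which groups sit on or next to the reacting atoms of this step, `COC(=O)C[N+:2](=[CH2:6])[O-:4].FC(F)(F)[C:5]#[CH:1]>>COC(=O)C[N:2]1[CH2:6][CH:1]=[C:5](C(F)(F)F)[O:4]1`? In the molecule with the ester group, N2 carries a formal positive charge, a double bond to the methylene end C6 and a single bond to O4, which carries a formal negative charge. The third substituent on N2 is a methylene link to the ester group, so the ester group stands one carbon away from N2. C6 carries two hydrogens and nothing else. In the other molecule, C1 and C5 share a triple bond: C5 carries the trifluoromethyl group and C1 carries one hydrogen.

Which new bonds does the product demand? In `COC(=O)C[N:2]1[CH2:6][CH:1]=[C:5](C(F)(F)F)[O:4]1`, C6 is bonded to C1 and O4 is bonded to C5. So C6-C1 forms and O4-C5 forms. The hydrogen-bearing carbon of the triple bond ends up on the methylene carbon, and the carbon with the trifluoromethyl group ends up on oxygen.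

What becomes of the old bonds? C6-N2 drops to a single bond and C1-C5 drops to a double bond. N2 and O4 remain bonded to each other, and the product is drawn with neither formal charge. The ester group and the trifluoromethyl group take part in no bond change as drawn.

What ring do the new bonds close? The product holds a five-membered ring, running from N2 through C6, C1, C5 and O4 back to N2. Its one double bond joins C1 and C5, and the ester group hangs from N2 through its methylene link, outside the ring. At the saddle point the reacting atoms form a ring of five atoms.

No structure was relaxed in a solvent: each number there rests on single points at the gas-phase geometries and is set against the gas phase; energies are electronic, at B3LYP-D3(BJ)/def2-SVP, the barrier counted from the complex of the two partners; 0.5 kcal/mol or less counts as about the same. The calculation gives this step a barrier of 8.5 kcal/mol in the gas phase.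

With the conductor-like model, acetonitrile raises the barrier by 0.9 kcal/mol; toluene raises it by 0.5 kcal/mol: the second counts as about the same as in the gas phase. With SMD, acetonitrile raises the barrier by 0.4 kcal/mol; toluene raises it by 0.1 kcal/mol: both count as about the same as in the gas phase. The conductor-like model and SMD lie within 0.5 kcal/mol of each other in the barrier, for each solvent.

By charge is meant the IAO charge. The labelled atoms are N2, O4 and C6 in the molecule with the ester group and C1 and C5 of the triple bond; at them C6-C1 and O4-C5 form, C6-N2 drops to a single bond and C1-C5 drops to a double bond. At the transition state the labelled atoms bear 0.20 e less charge, signs aside, than at the reactant end of the path. Of every 100 steps computed alike whose labelled atoms bear over 0.10 e less charge, signs aside, at the transition state, acetonitrile in the conductor-like model lowers the barrier in 31, leaves it about the same in 36 and raises it in 33: this step is one of the 33 with the higher barrier; in SMD acetonitrile leaves this step's barrier about the same.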